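`N[CH:3]1[C:7](=O)[CH2:4]1`

Let's start with what you can see on the board. The reactant is a three-membered ring with a carbonyl group in it. C7 is the carbonyl carbon. The amino group sits on C3, which bears one hydrogen as well. C4 is the ring methylene, and H4 is one of its two hydrogens. So each of the three ring atoms carries something different: an oxygen, a nitrogen, or only hydrogens. Here is the reaction as drawn: `N[CH:3]1[C:7](=O)[CH2:4]1>>N[CH2:3][CH:4]=[C:7]=O`.

What changes? Go through the right-hand side atom by atom. The ring is gone, and you have an open chain of three carbons, C3, C4 and C7. The amino group stays on C3, and the oxygen stays on C7. Which hydrogen has moved? H4, from C4 across to its ring neighbour C3, the carbon with the amino group on it. So C3-H4 forms and C4-H4 breaks. And where does the ring open? C3-C7 breaks. C4-C7 gains double-bond character, and C7 now has double bonds on both sides.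

That gives you one bond forming and two breaking, and it leaves three questions open. How high is the barrier? Where along the path does the transition state lie? And do the hydrogen's move and the ring opening run together, or one after the other?

Two conventions come next. Energies are given in electronic energy at B3LYP-D3(BJ)/def2-SVP in the gas phase, unless something else is named, and a barrier is counted from the minimum at the reactant end of the path. Bond orders are Wiberg bond orders in the IAO basis and charges are IAO charges.

Now keep your eye on H4, out between C3 and C4, and on the ring bond C3-C7. Where do they stand as the path nears its top? At 24% of the stretch of the path in which the bonds change the electronic energy at B3LYP-D3(BJ)/def2-SVP in the gas phase is 50.6 kcal/mol above the minimum at the reactant end of the path, with C3-H4 at 1.26 Å (bond order 0.51), C4-H4 at 1.36 Å (0.40), C3-C7 at 1.54 Å (0.85).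

Next, the saddle point itself. Where is it? The transition state comes at 29% of the stretch of the path in which the bonds change, and judged by how far the bond changes have come, the transition state is central. How high is it? The path has a barrier of 51.3 kcal/mol in electronic energy above the minimum at the reactant end of the path at B3LYP-D3(BJ)/def2-SVP in the gas phase. Beside it stands a barrier of 51.2 kcal/mol in electronic energy above the minimum at the reactant end of the path at ωB97M-V/def2-TZVP//B3LYP-D3(BJ)/def2-SVP in the gas phase.

What about the sequence of the bonds? Along the path the bonds change in one stage, and along the path C4-H4 changes before C3-C7. Look at where each of these two bonds reaches its midpoint: C4-H4 is half changed at 21% of the stretch of the path in which the bonds change, and C3-C7 is half changed at 59% of that stretch.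

Now go to the far side of the saddle point. What is left of the ring bond there, and where has H4 got to? At 99% of the stretch of the path in which the bonds change the electronic energy at B3LYP-D3(BJ)/def2-SVP in the gas phase is 10.2 kcal/mol above the minimum at the reactant end of the path, with C3-H4 at 1.09 Å (bond order 0.93), C4-H4 at 2.20 Å (0.00), C3-C7 at 2.04 Å (0.16). Mind you, the point at 99% of that stretch is not the path's end: its energy stands 28.9 kcal/mol above the minimum at the product end of the path. For the step as a whole, the calculation gives a reaction energy of -18.7 kcal/mol in electronic energy between the minima at the two ends of the path at B3LYP-D3(BJ)/def2-SVP in the gas phase.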